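`CC[C:1](=[O:7])/[C:3](C(F)(F)F)=[C:2](/C)[O:9][C:8](C)=O`

Which bonds change in this step, and what stands at its reacting atoms? As drawn, an ethyl group sits on C1, a trifluoromethyl group on C3, a methyl group on C2, and an acetyl group, with C8 as its carbonyl carbon, on O9: `CC[C:1](=[O:7])/[C:3](C(F)(F)F)=[C:2](/C)[O:9][C:8](C)=O>>CC/[C:1]([O:7][C:8](C)=O)=[C:3](\C(F)(F)F)[C:2](C)=[O:9]`. The step drawn here, read from left to right, is a 1,5-shift of an acyl group between the two oxygens of an enol ester of a 1,3-dicarbonyl compound.

The reactant `CC[C:1](=[O:7])/[C:3](=[C:2](/C)[O:9][C:8](C)=O)C(F)(F)F` has two oxygen atoms in play. O7 is a ketone oxygen, double-bonded to C1. O9 is the enol oxygen, singly bonded to C2 on one side and to C8 on the other. Between the two oxygens runs a chain of three carbons, C1, C3 and C2, with a single bond C1-C3 and a double bond C3-C2. C3 is the middle carbon of that chain and bears no oxygen. C8 carries a methyl group and a carbonyl oxygen of its own, which has no label; neither of these has a bond that changes.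

The acetyl group passes from one oxygen to the other: the new bond O7-C8 forms and O9-C8 breaks. Along the chain from O7 to O9, four bonds change their order. C1-C3 rises to a double bond and C2-O9 rises to a double bond, while O7-C1 drops to a single bond and C3-C2 drops to a single bond.

In the product `CC/[C:1]([O:7][C:8](C)=O)=[C:3](/[C:2](C)=[O:9])C(F)(F)F`, C1 is an enol carbon bearing the ethyl group and O7, O7 bears the acetyl group, and C2 is a ketone carbon bearing the methyl group and O9. C3 keeps the trifluoromethyl group.

Barriers from the reactant at its lowest located minimum, in electronic energy, in the gas phase, on geometries optimised at B3LYP-D3(BJ)/def2-SVP. From M06-2X/def2-TZVP to ωB97M-V/def2-TZVP this step's barrier goes from 13.8 kcal/mol to 11.7 kcal/mol: by -2.1 kcal/mol. Eight of ten of the 208 steps of its class computed alike show a move between -2.6 kcal/mol and -1.7 kcal/mol, with a median of -2.2 kcal/mol: this step lies inside that span. Add the class's median to a barrier at M06-2X/def2-TZVP: in eight of ten or more of these steps the sum lay within 0.5 kcal/mol of the barrier at ωB97M-V/def2-TZVP; on a next step of the class allow for as much. For this step too the sum came within the allowance: 11.6 kcal/mol, 0.1 kcal/mol from its barrier at ωB97M-V/def2-TZVP; without the median added the miss is 2.1 kcal/mol; this step is one of the 208 steps counted.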